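One drawing is all there is to go on: `COC(=O)[c:7]1[n:8][n:9][cH:1][n:6][n:2]1.FC(F)(F)[C:5]#[CH:10]>>COC(=O)[C@:7]12[N:8]=[N:9][C@H:1]([N:6]=[N:2]1)[C:5](C(F)(F)F)=[CH:10]2`. The forecaster thought of the six-membered ring as a diene across C1 and C7, with the alkyne bringing C5 and C10. The step drawn here, read from left to right, is a Diels-Alder reaction of an azine with an alkyne. Partner A is `COC(=O)[c:7]1[n:8][n:9][cH:1][n:6][n:2]1`, which bears C1, N2, N6, C7, N8 and N9, and partner B is `[CH:10]#[C:5]C(F)(F)F`, which bears C5 and C10.

What can be read off before any judgement? C7 carries the ester group and C1 a hydrogen. C5 carries the trifluoromethyl group and C10 a hydrogen. C7 and C1 stand opposite each other in the six-membered ring. The drawn product joins C7 to C10 and C1 to C5, and these are the two bonds that form. In that product N2-N6 and N8-N9 are double bonds, the four ring bonds from nitrogen to C1 and C7 are single, and C10-C5 is a double bond.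

The forecaster reasoned that the ester group would lower the empty orbital of partner A and, mistakenly, that it would make C7 the more electrophilic carbon, a role that such an acceptor gives to the far carbon, C1. It thought the trifluoromethyl group would drain electron density from partner B and make that alkyne a poor nucleophile. The forecaster concluded that orbital matching between two electron-poor partners would be mediocre, and it guessed a barrier on that ground. The forecaster expected C10 to keep the larger share of the filled orbital and to be the more nucleophilic end. The forecaster inferred that C7-C10 should be the shorter forming bond at the transition state, and that C1-C5 should be the longer. It pictured that transition state as central, roughly midway between the two ends of the path.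

What has to be known to test all this? The frontier orbitals can be asked about directly: which filled orbital and which empty one stand closest? The gap from the HOMO of partner B to the LUMO of partner A at B3LYP-D3(BJ)/def2-SVP, 5.5 eV, is smaller than the gap from the HOMO of partner A to the LUMO of partner B at B3LYP-D3(BJ)/def2-SVP, 6.5 eV.

Energies need a convention before they mean anything: energies are given in electronic energy at ωB97M-V/def2-TZVP//B3LYP-D3(BJ)/def2-SVP in the gas phase and a barrier is counted from the complex of the two partners, unless something else is named. What is the balance of the whole step? The calculation sets it at a -43.8 kcal/mol reaction energy at ωB97M-V/def2-TZVP//B3LYP-D3(BJ)/def2-SVP in the gas phase, in electronic energy, between the minima at the two ends of the path. And how high is the climb to the saddle point? Computed, the answer is a 20.1 kcal/mol barrier at ωB97M-V/def2-TZVP//B3LYP-D3(BJ)/def2-SVP in the gas phase, in electronic energy, above the complex of the two partners. The blind forecast of 22.0 kcal/mol for the barrier in electronic energy above the complex of the two partners at ωB97M-V/def2-TZVP//B3LYP-D3(BJ)/def2-SVP in the gas phase turned out 1.9 kcal/mol too high, which counts as a hit.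

An energy leaves the geometry open. How long is each forming bond at the saddle point? The optimised structure has C7-C10 measuring 2.21 Å at the transition state. The forecast of 2.20 Å for C7-C10 turned out 0.01 Å too short, which counts as a hit. The second forming bond comes next, with C1-C5 measuring 2.18 Å. The forecast of 2.35 Å for C1-C5 turned out 0.17 Å too long. Side by side, C7-C10 at the transition state, 2.21 Å, and C1-C5, 2.18 Å, are about the same. For a yardstick, the two new bonds show C7-C10 measuring 1.48 Å at the product end of the path and C1-C5 measuring 1.48 Å.

A length is still an indirect measure of how much bond exists, and the sceptic wants a direct one. The term needs defining: by bond order is meant the Wiberg bond order in the IAO basis, by charge the IAO charge, at B3LYP-D3(BJ)/def2-SVP. The forming bonds show C7-C10 with a bond order of 0.30 at the transition state and C1-C5 with a bond order of 0.31. What of the bonds that were there from the start? The ring has N2-N6 with a bond order of 1.59 and N8-N9 with a bond order of 1.59. Among its carbon-nitrogen bonds stand C7-N2 with a bond order of 1.26, C7-N8 with a bond order of 1.25 and N6-C1 with a bond order of 1.26. The alkyne pair shows C10-C5 with a bond order of 2.50.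

Has charge moved between the partners by this point? Partner A has taken up 0.05 e of charge at the transition state, and partner B has given up 0.05 e of charge at the transition state.

Is there any intermediate to reckon with on the way? The path runs in one stage, with a synchronicity of 0.97 at the transition state.

One question remains: where on the path does the saddle point stand? C7-C10 has covered 28% of the way to its product bond order at the transition state, and C1-C5 has covered 30% of the way to its product bond order. On average the two forming bonds stand at 29% of their change in bond order. The blind forecast that the transition state would be central does not hold: this is an early transition state.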